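`CC(=O)[C:5](C)=[N+:2]=[N-:4].Br[C:6]#[CH:3]`

Bonds to make here: C5-C6 and N4-C3, reading off `CC(=O)[C:5](C)=[N+:2]=[N-:4].Br[C:6]#[CH:3]>>CC(=O)[C@:5]1(C)[N:2]=[N:4][CH:3]=[C:6]1Br`. Bonds to break: none outright, as drawn. As drawn, from left to right, this step is a 1,3-dipolar cycloaddition of a diazo compound to an alkyne. The diazo compound `CC(=O)[C:5](C)=[N+:2]=[N-:4]` has its diazo carbon C5 bonded to a methyl group and an acetyl group, and double-bonded to N2, the inner nitrogen, which has a formal plus charge; the terminal nitrogen N4 has a formal minus charge. The partner `[CH:3]#[C:6]Br` is bromoacetylene: C6 carries the bromine, C3 carries the hydrogen, and C6-C3 is the triple bond. The product `CC(=O)[C@:5]1(C)[N:2]=[N:4][CH:3]=[C:6]1Br` is one neutral molecule with a five-membered ring of two nitrogens and three carbons. Note which end goes where: C5 is now bonded to the bromine-bearing C6, and N4 to the hydrogen-bearing C3. C5-N2 drops to a single bond, and C6-C3 is a double bond in the ring. C5 has four different substituents in the product (methyl, acetyl, N2, C6), and the drawing gives it a defined configuration. The formal charges on N2 and N4 are gone. The two levels differ in how the energy is computed, not in the structures: the geometries are those of B3LYP-D3(BJ)/def2-SVP; the energies are electronic, in the gas phase; reaction energies are differences between the separate, relaxed molecules of the two sides. From B3LYP-D3(BJ)/def2-SVP to B3LYP-D3(BJ)/def2-TZVP this step's reaction energy goes from -51.1 kcal/mol to -45.8 kcal/mol, a shift of +5.3 kcal/mol. Among the 479 steps counted for this class, the shift has a median of +5.4 kcal/mol, eight of ten from +4.5 kcal/mol to +7.5 kcal/mol; among those counted, this step lies inside that span. On a further step of the class, add 5.4 kcal/mol to its reaction energy at B3LYP-D3(BJ)/def2-SVP to estimate the one at B3LYP-D3(BJ)/def2-TZVP; 2.1 kcal/mol is the margin, as far as that span reaches from the median; such a margin covers the move from one level to the other and says nothing of the error left at the second. This step by the rule: -51.1 kcal/mol plus 5.4 kcal/mol comes to -45.7 kcal/mol; the value computed at B3LYP-D3(BJ)/def2-TZVP is -45.8 kcal/mol; the two values lie 0.1 kcal/mol apart, inside the margin. B3LYP-D3(BJ)/def2-TZVP puts this step's reaction energy too high: on the same geometries ωB97M-V/def2-TZVP gives -54.1 kcal/mol.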